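`COC[C:6]([O:1][CH2:7][CH:2]=[CH2:8])=[CH2:3]`

The ether oxygen O1 of the reactant carries two different carbon substituents. On one side stands C6, a vinylic carbon that bears a methoxymethyl group and a double bond to the terminal methylene C3. On the other side stands the methylene C7, joined to C2, a vinylic methine whose double bond ends in the methylene C8. The molecule is thus an allyl vinyl ether with a methoxymethyl group on the carbon that holds the oxygen, and C3 and C8 each bear two hydrogens and nothing else. The reaction as drawn is `COC[C:6]([O:1][CH2:7][CH:2]=[CH2:8])=[CH2:3]>>COC[C:6](=[O:1])[CH2:3][CH2:8][CH:2]=[CH2:7]`. Reading across the arrow, the methoxymethyl group stays on C6 and none of its bonds changes. The two methylene ends C3 and C8 are now bonded to each other, and O1 has parted from C7. C6 carries O1 as a ketone carbonyl, flanked by the methoxymethyl group and by C3. From C3 the chain runs through C8 to C2, and C2 now shares its double bond with C7, which has become the methylene end of a terminal alkene. The product is an isomer of the reactant. Written as a chain, the reacting atoms of the reactant run C3, C6, O1, C7, C2, C8, so the new bond joins the two ends of that chain and the bond that breaks lies in its middle. The calculation treats all of this as one step, and at its transition state the reacting atoms form a ring of six atoms in a boat shape.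

Each number in a solvent rests on single points at the gas-phase geometries, in electronic energy at B3LYP-D3(BJ)/def2-SVP, and is set against the gas phase; the barrier is counted from the minimum at the reactant end of the path; up to 0.5 kcal/mol counts as about the same. For this step the calculation gives a barrier of 28.2 kcal/mol in the gas phase. Acetonitrile lowers the barrier by 1.1 kcal/mol in the conductor-like model and lowers it by 0.9 kcal/mol in SMD. Toluene lowers the barrier by 0.6 kcal/mol in the conductor-like model and lowers it by 0.7 kcal/mol in SMD. Acetonitrile and toluene leave the barrier about where the other does, 0.5 kcal/mol apart, both in the conductor-like model. Charges are IAO charges. The labelled atoms are O1, C2, C3, C6, C7 and C8 of the drawn chain; at them C3-C8 forms, O1-C7 breaks, C6-O1 rises to a double bond, C7-C2 rises to a double bond, C3-C6 drops to a single bond and C2-C8 drops to a single bond. Signs aside, the labelled atoms bear 0.14 e more charge at the transition state than at the reactant end of the path. Take 100 steps computed alike whose labelled atoms bear over 0.10 e more charge, signs aside, at the transition state: acetonitrile in the conductor-like model lowers the barrier in 64 of them, leaves it about the same in 21 and raises it in 15; this step is among the 64 with the lower barrier; in SMD acetonitrile lowers this step's barrier.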